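I start with what the forecaster could see. It had the drawn structures, the list of bonds that change, the method and the medium. It had no number from the calculation, no length, no energy.

The reactant is `[H]/N=[C:8](\C)[NH:1][C:3](=O)[CH:5]=C`. I read it atom by atom. C8 carries a methyl group and an imine nitrogen, and it is bonded to N1. N1 is bonded to the carbonyl carbon C3. C3 is bonded to C5, the inner carbon of a vinyl group. The products are `[H]/N=[C:8](\C)[CH:5]=C` and `O=[C:3]=[NH:1]`. I commit to the bookkeeping. C8-C5 forms. C3-C5 breaks. N1-C8 breaks. The reacting atoms C8, N1, C3 and C5 form a ring of four atoms at the transition state. The vinyl group moves from C3 to C8, and N1 leaves with C3 and the oxygen.

Now the forecast, retold. The forecaster pictured a four-centre shift of the vinyl carbon across the unit of N1 and C3. It reasoned that such a migration would get no orbital help. The forecaster argued that C5 would have to bridge C3 and C8 with a single lobe, and that the vinyl pi bond would not be placed to relay the bond. The barrier was therefore expected to lie above those of ordinary pericyclic rearrangements. The forecaster thought that some relief would come from the fragments being formed. On geometry, the forecaster assumed that a bridging carbon would sit at a typical bridging distance from both partners, so that the breaking bond from C3 to C5 should be strongly stretched. The bond from N1 to C8 was expected to give way only reluctantly, since the forecaster thought the amidine nitrogen would resist losing its conjugation. That bond should then be only moderately elongated. The forecaster judged that breaking and making would be roughly balanced, so the transition state should be central.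

Now the computed saddle point, bond by bond. I take the bond that the vinyl group gives up. Its starting value is C3-C5 measuring 1.49 Å at the reactant end of the path. The optimised saddle point has C3-C5 measuring 1.63 Å at the transition state. The forecast of 2.05 Å for C3-C5 came out 0.42 Å too long.

Next, the bond between the nitrogen and the amidine carbon. It starts with N1-C8 measuring 1.39 Å at the reactant end of the path. The four-membered arrangement shows N1-C8 measuring 2.08 Å at the transition state. For this distance, the forecast of 1.75 Å for N1-C8 came out 0.33 Å too short.

The new bond is still open on my list. I find C8-C5 measuring 1.82 Å, and the path ends with C8-C5 measuring 1.48 Å at the product end of the path.

Lengths are one measure. I want bond orders too, and a convention for them: the bond orders are of Wiberg's kind, in the IAO basis and the charges are IAO charges, at B3LYP-D3(BJ)/def2-SVP. At the saddle point I note a bond order of 0.71 for C3-C5 at the transition state and a bond order of 0.29 for N1-C8. The new bond has a bond order of 0.55 for C8-C5. The bond kept by the departing fragment has a bond order of 1.46 for N1-C3. How far has each bond come? C3-C5 has covered 32% of the way to its product bond order. N1-C8 has covered 74% of the way to its product bond order. C8-C5 has covered 52% of the way to its product bond order. On average the three forming and breaking bonds stand at 52% of their change in bond order. On the position along the path, the blind forecast that the transition state would be central holds: the transition state is central.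

One question remains: how high is the climb? A convention comes before any energy: energies are given in electronic energy at M06-2X/def2-TZVP//B3LYP-D3(BJ)/def2-SVP in the gas phase, unless something else is named, and a barrier is counted from the minimum at the reactant end of the path. The two ends of the path are linked by a 0.0 kcal/mol reaction energy in electronic energy between the minima at the two ends of the path at M06-2X/def2-TZVP//B3LYP-D3(BJ)/def2-SVP in the gas phase. Between them the calculation gives a barrier of 89.4 kcal/mol in electronic energy above the minimum at the reactant end of the path at M06-2X/def2-TZVP//B3LYP-D3(BJ)/def2-SVP in the gas phase. The blind forecast of 55.0 kcal/mol for the barrier in electronic energy above the minimum at the reactant end of the path at M06-2X/def2-TZVP//B3LYP-D3(BJ)/def2-SVP in the gas phase came out 34.4 kcal/mol too low.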